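The forecaster's first thought on seeing these structures was that the step should be close to degenerate, with one enol acetate traded for another. Put the step on the board and read it with me: `C[C:7](=O)[O:6]/[CH:8]=[C:1](/OC(F)(F)F)[C:3](C)=[O:4]>>C[C:7](=O)[O:4]/[C:3](C)=[C:1](/OC(F)(F)F)[CH:8]=[O:6]`.

What do you see on the left? C7 is the carbonyl carbon of the acetyl group, and it sits on O6. O6 sits on C8, and C8 is double-bonded to C1. C1 carries the trifluoromethoxy group and is joined to C3. C3 carries a methyl group and the carbonyl oxygen O4. Now look to the right. C7 sits on O4, and C8 has become an aldehyde carbon. That gives you the two bonds at C7: O4-C7 forms and O6-C7 breaks. In the same step, C3-C1 and C8-O6 each rise to a double bond, while O4-C3 and C1-C8 each drop to a single bond.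

As drawn, from left to right, this step is a 1,5-shift of an acyl group between the two oxygens of an enol ester of a 1,3-dicarbonyl compound.

What should the transition state look like? The forecaster reasoned that a swap this even should give a nearly symmetric structure. It expected O4-C7 and O6-C7 to come out similar in length. It pictured C7 holding two long partial bonds that would reach beyond a normal single bond and would still be clearly bonding. The forecaster judged the step to be roughly thermoneutral and concluded that the transition state should sit centrally.

And how high should the barrier be? The forecaster reasoned from a shift with no acid or base to assist it. It expected the trifluoromethoxy group on C1 to push the barrier slightly above that of a plain enol acetate.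

Now leave the forecast and open the calculation. Here the level is ωB97M-V/def2-TZVP//B3LYP-D3(BJ)/def2-SVP in the gas phase, energies are told in electronic energy with zero-point energy and a barrier is measured from the reactant at its lowest located minimum, save where something else is named. The structure you want has a single imaginary frequency of 390i cm-1, and that mode carries the acetyl carbon between the two oxygens.

Begin with the bond that breaks. The reactant has O6-C7 at 1.40 Å at the reactant end of the path. The saddle point has O6-C7 at 1.80 Å at the transition state. The forecast of 1.95 Å for O6-C7 came out 0.15 Å too long, which counts as a hit.

What about the bond that forms? The optimised structure has O4-C7 at 1.79 Å. The forecast of 1.95 Å for O4-C7 came out 0.16 Å too long. Then comes O4-C7 at 1.40 Å at the product end of the path. Put the two side by side and you can read this: O4-C7 at the transition state, 1.79 Å, and O6-C7, 1.80 Å, are about the same.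

Lengths are one measure, and bond orders are another. The charges are IAO charges and the bond orders are of Wiberg's kind, in the IAO basis, at B3LYP-D3(BJ)/def2-SVP. Around the acetyl carbon you find O6-C7 with a bond order of 0.42 at the transition state and O4-C7 with a bond order of 0.43. Along the carbon bridge you find C3-C1 with a bond order of 1.29 and C1-C8 with a bond order of 1.36. The two outer carbon-oxygen bonds of the bridge show C8-O6 with a bond order of 1.46 and O4-C3 with a bond order of 1.44.

Now compare the two oxygens that trade the acetyl group. They begin with a charge of -0.32 e on O6 at the reactant end of the path and a charge of -0.42 e on O4. Then they carry a charge of -0.38 e on O6 at the transition state and a charge of -0.39 e on O4.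

How far along is the reaction at this point? O4-C7 stands at 44% of its change in bond order. O6-C7 stands at 55% of its change in bond order. On average the two forming and breaking bonds stand at 50% of their change in bond order, and the pair shows a synchronicity of 0.89 at the transition state. The blind forecast that the transition state would be central holds: this is a central transition state. Along the path the bonds change in one stage.

That leaves the energies. For the two ends of the step the calculation gives a reaction energy of 1.0 kcal/mol in electronic energy with zero-point energy between the reactant and the product, each at its lowest located minimum at ωB97M-V/def2-TZVP//B3LYP-D3(BJ)/def2-SVP in the gas phase.

And the climb between them? Here you arrive at a barrier that comes to 16.0 kcal/mol in electronic energy with zero-point energy above the reactant at its lowest located minimum at ωB97M-V/def2-TZVP//B3LYP-D3(BJ)/def2-SVP in the gas phase. The blind forecast of 28.0 kcal/mol for the barrier in electronic energy with zero-point energy above the reactant at its lowest located minimum at ωB97M-V/def2-TZVP//B3LYP-D3(BJ)/def2-SVP in the gas phase came out 12.0 kcal/mol too high.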